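What stands at the reactant end of the path, before any bond has started to change? The reaction as drawn runs `C[O:2][C:4][CH2:5]c1ccc(Cl)cc1>>C[O:2]/[CH:4]=[CH:5]/c1ccc(Cl)cc1`.

The step drawn here, read from left to right, is a 1,2-shift of hydrogen in a singlet carbene.

Which atom is the carbene carbon? It is C4. In the reactant `C[O:2][C:4][CH2:5]c1ccc(Cl)cc1` this carbon is bonded to the oxygen O2 and to the carbon C5, and it bears no hydrogen.

What sits on and next to the reacting atoms? The oxygen O2 carries a methyl group, so C4 bears a methoxy group. Its neighbour C5 is a methylene carbon: it holds the hydrogen H5, a second hydrogen and a para-chlorophenyl group. That group is a benzene ring of six carbons, with the chlorine on the ring carbon opposite the one bonded to C5.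

Which bonds change between the two ends? The bond H5-C5 breaks. The bond H5-C4 forms. The hydrogen H5 thus passes from C5 to the neighbouring carbon C4, and one bond forms as one breaks. The bond C5-C4 rises to a double bond.

What is left at the product end? The product is `C[O:2]/[CH:4]=[CH:5]/c1ccc(Cl)cc1`. Its carbon C4 now holds the former H5, the methoxy group and the double bond to C5. Its carbon C5 holds the second hydrogen, the para-chlorophenyl group and that same double bond. The methoxy group and the ring thus stand on the two different carbons of the double bond, as they stood on two neighbouring carbons in the reactant.

Does anything enter or leave? Nothing does. One molecule goes in and one comes out, and the two are isomers. The methyl group and the chlorine-bearing ring are the same groups on both sides of the reaction.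

And the bond O2-C4? It is drawn as a single bond in reactant and product alike.

How far a bond has come means the share that it has made of its change in Wiberg bond order between the path's two ends; energies are electronic, at B3LYP-D3(BJ)/def2-SVP, in the gas phase, counted from the minimum at the reactant end of the path. The barrier comes to 18.3 kcal/mol, the reaction energy to -55.3 kcal/mol. At the saddle point H5-C4 measures 1.32 Å (bond order 0.45) and H5-C5 measures 1.33 Å (bond order 0.45).

On the mean the two forming and breaking bonds have come 49% of their way at the saddle point; the 74 steps of its class computed alike show a median of 48%, eight of ten between 38% and 52%: this step lies inside that span. Cut in two at their median reaction energy, -53.6 kcal/mol, these steps part so: the more downhill half has its saddle points at a median of 44%, the other half at 51%: in this class the bonds have come less far at the saddle points of the more downhill steps; this step is of the more downhill half. Three classes, computed alike and ordered by their median reaction energies, each with that median and, behind it, the median of how far the bonds have come at its saddle points: this step's own class, 74 steps: -53.6 kcal/mol, 48%; 75 steps of the kind a transfer of two hydrogens from formic acid to an imine, drawn as one step: -19.4 kcal/mol, 50%; 509 steps of the kind a Cope rearrangement: -2.0 kcal/mol, 49%. Eight of ten or more of the steps of this step's class keep within 10 points of its median; allow for as much on a next step of the class; less far the more downhill that next step is.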